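Student: For `CCC/[CH:2]=[S+:6]/[O-:7].CC(=O)[C:3]#[CH:5]>>CCC[C@H:2]1[S:6][O:7][C:3](C(C)=O)=[CH:5]1`, how far along its path does the saddle point lie, and does this step go with others of its kind?

Tutor: Two bonds have to be made, C2-C5 and O7-C3, and no bond between the reacting atoms breaks outright. C2-S6 drops to a single bond, and C5-C3 goes from a triple bond to a double bond. As drawn, from left to right, this step is a 1,3-dipolar cycloaddition of a sulfine (a thiocarbonyl oxide) to an alkyne.

Now take the partners one at a time. The sulfine is `CCC/[CH:2]=[S+:6]/[O-:7]`. Its reacting atoms form a chain: C2 is double-bonded to S6, and S6 is singly bonded to O7. As drawn, S6 carries a formal positive charge and O7 a formal negative charge. C2 bears a propyl group and one hydrogen.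

The alkyne is `CC(=O)[C:3]#[CH:5]`. C3 and C5 are joined by the triple bond. C3 bears an acetyl group, attached through its carbonyl carbon, and C5 bears one hydrogen, so this is a terminal alkyne with a ketone carbonyl directly on C3.

Now join the two partners as drawn. C5, the hydrogen-bearing end of the alkyne, bonds to C2, the propyl-bearing end of the sulfine. C3, the acetyl-bearing end, bonds to O7.

The product is `CCC[C@H:2]1[S:6][O:7][C:3](C(C)=O)=[CH:5]1`. Reading round its ring from C2, we pass S6, O7, C3 and C5 and come back to C2: a five-membered ring with sulfur and oxygen side by side. The formal charges of the sulfine are gone. S6 and O7 are both neutral in the product, and S6 has two single bonds, one to C2 and one to O7. C3 and C5 stay joined by a double bond inside the ring, with the acetyl group still on C3 and the hydrogen still on C5. The carbonyl of the acetyl group is drawn the same on both sides, and so is the propyl chain. C2 now carries four different substituents: its hydrogen, the propyl group, S6 and C5. That makes it a stereocentre, drawn with one definite configuration.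

At the saddle point, the reacting atoms form a ring of five atoms.

A bond's progress is the share made of its change in Wiberg bond order from end to end of the path; the energies, electronic, in the gas phase, at B3LYP-D3(BJ)/def2-SVP, count from the complex of the two partners. The barrier comes to 15.3 kcal/mol, the reaction energy to -59.7 kcal/mol. The saddle point has C2-C5 at 2.07 Å (bond order 0.42) and O7-C3 at 2.38 Å (bond order 0.20). There the two forming bonds have come 30% of their way on the mean; in its class, 405 steps computed alike, the median is 30% and eight of ten lie between 28% and 31%: this step lies at that median. These steps split at their median reaction energy, -57.5 kcal/mol: the more downhill half has its saddle points at a median of 29%, the other half at 30%: within a point of each other: in this class the two halves do not part; this step is of the more downhill half. Beside two other classes computed alike, from the most downhill on, each with its median reaction energy and the median of how far the bonds have come at its saddle points: this step's own class, 405 steps: -57.5 kcal/mol, 30%; 45 steps of the kind a 1,3-dipolar cycloaddition of an azimine to an alkene: -26.9 kcal/mol, 39%; 71 steps of the kind a 1,3-dipolar cycloaddition of nitrous oxide to an alkene: +0.9 kcal/mol, 42%. On a next step of this step's class allow for 2 points to either side of the class's median: eight of ten or more of its steps lie within that. Oxidised sulfur needs a larger basis than def2-SVP. With the geometries unchanged, a better level, ωB97M-V/def2-TZVP, gives this step a barrier of 23.8 kcal/mol and a reaction energy of -48.8 kcal/mol. At ωB97M-V/def2-TZVP the median reaction energy for this step's class would be about -50 kcal/mol in place of -57.5 kcal/mol. At ωB97M-V/def2-TZVP the median reaction energy for the 1,3-dipolar cycloaddition of nitrous oxide to an alkene would be about -5 kcal/mol in place of +0.9 kcal/mol, so over half of the steps counted for it are downhill, not uphill.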